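I take the drawing as it stands: `COc1ccc(-c2nc3c(cc(-c4ccc(F)cc4)c[n:1]3)[nH]2)cc1.C[CH2:9][Br:2]>>COc1ccc(-c2nc3c(cc(-c4ccc(F)cc4)c[n+:1]3[CH2:9]C)[nH]2)cc1.[Br-:2]`.

I begin at N1. It carries no hydrogen in the reactant. One ring neighbour of N1 is a carbon with a single hydrogen. The other is a fusion carbon that also bears a second ring nitrogen. Beyond the hydrogen-bearing neighbour, the next ring carbon holds the fluorophenyl group. The substrate has a six-membered ring fused to a five-membered ring. The five-membered ring holds an N-H, and the methoxyphenyl group stands on the carbon between that ring's two nitrogens.

Now C9. It bears a methyl group, two hydrogens and Br2. On the right of the drawing, N1 carries C9 and a formal positive charge, and Br2 stands alone as bromide. Two bonds change. N1-C9 forms. C9-Br2 breaks.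

The change drawn is an SN2 attack on an alkyl halide by a pyridine-type nitrogen.

I need reference lengths for the two bonds. For the bond that breaks, I take C9-Br2 measuring 1.96 Å at the reactant end. For the bond that forms, I take N1-C9 measuring 1.48 Å at the product end of the path.

What does the saddle point look like? How far apart are N1 and C9 there, and how long is C9-Br2? The computation returns N1-C9 of length 1.96 Å and C9-Br2 at 2.56 Å at the saddle point.

Next question: how much bonding does each atom pair hold in that same picture? Charges and Wiberg bond orders are those of GFN2-xTB. I find an N1-C9 bond order of 0.37 at the saddle point and a C9-Br2 bond order of 0.48.

Which partner gives up electrons? The substrate has given up charge at the saddle point, and the bromoethane has taken up charge at the saddle point.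

One question remains: how high is the barrier? I pin down the energy scale before I answer.

Both geometries and energies were produced by OrbMol v2, which is a neural network potential.

Numbers mean gas-phase electronic energy, measured from the isolated molecules, where nothing else is named.

The calculation yields a 25.7 kcal/mol barrier. The path started from one initial conformer. The potential was built to copy ωB97M-V/def2-TZVPD.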